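On seeing `C1CCN(CC1)CCCOc1ccc2c(c1)CC[C@@H]2NC[C:7]#[CH:1].c1c(ccc([N:2]=[N+:9]=[N-:8])c1)OC>>[n:9]1[n:2](-c2ccc(cc2)OC)[c:7]([cH:1][n:8]1)CN[C@@H]1c2c(cc(OCCCN3CCCCC3)cc2)CC1`, the forecaster thought that the alkyne would come to the azide with no conjugating acceptor to activate it. In kind, the step is a cycloaddition of an azide to a terminal alkyne that gives the 1,5-triazole. The forecaster was shown the drawings, the bonds that change, the method and what was asked, and no number.

As drawn, C1 is the terminal alkyne carbon with its hydrogen, and C7 carries the methylene group attached to the secondary amine. N2 bears the anisyl ring, N9 is the central azide nitrogen and N8 is the terminal one. The new bonds are C1-N8 and C7-N2, and in the product C1, C7, N2, N9 and N8 make up the triazole ring.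

The forecaster reasoned that the propargylic amine would exert only a mild inductive pull. It judged that the methoxyphenyl group would make the azide slightly more nucleophilic, and it thought that the cost of bending the azide would stay much the same. The forecaster reasoned that the barrier should come chiefly from the distortion of bending the linear azide and the alkyne. It assumed that partners bound to one another would add to the apparent barrier. The forecaster concluded with a single figure for the barrier.

The two forming bonds called for a separate judgement. The forecaster reasoned that C7-N2 should be the longer of the two, with the aryl-bearing nitrogen meeting the substituted carbon there. It argued that the terminal pair C1 and N8 could approach more closely, and it thought, probably mistakenly, that the terminal azide nitrogen would carry considerable nucleophilic character; the nucleophilic end of an azide is the substituted nitrogen. The forecaster concluded with one figure for each length.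

What is the barrier? In what follows, the measure is gas-phase electronic energy, from the partners' complex. The coordinates and energies were taken from OrbMol v2 (a neural network potential). The potential mimics ωB97M-V/def2-TZVPD. Geometries and energies both include a correction from a small network trained on like steps at the potential's target DFT level. The calculation yields a barrier that comes to 23.6 kcal/mol. The blind guess of 24.0 kcal/mol for the barrier came out 0.4 kcal/mol too high. For the step as a whole, the energy balance is an energy change of -67.3 kcal/mol between the two end minima. A single conformer and arrangement of the partners was followed, and a lower one may exist.

Next come the bonds themselves. Throughout, GFN2-xTB supplied the Wiberg bond orders and the charges. The saddle point shows the new bonds as C1-N8 with a bond order of 0.30 in the transition state and C7-N2 with a bond order of 0.22. Within the alkyne unit there stands C1-C7 with a bond order of 2.58, and the azide unit has N2-N9 with a bond order of 1.44 and N9-N8 with a bond order of 2.05.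

How long are the new bonds? For the product, the two measure C1-N8 at 1.36 Å in the path's last minimum and C7-N2 at 1.36 Å at the product end of the path. The optimised saddle point shows C1-N8 of length 2.08 Å. The forecast of 2.07 Å for C1-N8 was 0.01 Å too short. The other new bond appears as C7-N2 at 2.19 Å in the transition state. The forecast of 2.27 Å for C7-N2 proved 0.08 Å too long.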